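What has to happen at the atoms of `c1c[n:1]([CH3:7])[n:8]n1>>c1c[n:1][n:8]([CH3:7])n1`?

C7-N8 forms and C7-N1 breaks, and those are the two bond changes to keep in view. A class here gathers steps in which the same bonds change; in this step a carbon-nitrogen bond forms and a carbon-nitrogen bond breaks; its fellow members are steps that start from one molecule, from two public data sets, recomputed here. In the steps of one class the same bonds change and the same ones share an atom; the members have at most 9 non-hydrogen atoms.

Start with the reactant, `[CH3:7][n:1]1ccn[n:8]1`. It is a triazole: a five-membered ring of two carbons and three nitrogens, with the three nitrogens side by side in a row. N1 stands at one end of that row, N8 in the middle, and an unlabelled nitrogen at the other end. The two ring carbons are bonded to each other, each bears one hydrogen, and they close the ring between N1 and the unlabelled nitrogen. N1 has three bonds: one to a ring carbon, one to N8 and one to C7, the carbon of the methyl group. N8 has two bonds, one to each neighbouring nitrogen, and bears no group. N1 and N8 are directly bonded, so C7 changes from one ring atom to its neighbour. The product, `[CH3:7][n:8]1ncc[n:1]1`, has the new bond C7-N8: its methyl group stands on N8, the middle nitrogen of the row, and N1 now bears no group.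

The two barriers are taken from the minimum at the reactant end of the path; one level serves throughout, B3LYP-D3(BJ)/def2-SVP in the gas phase, for geometries and harmonic frequencies too; in this class one molecule passes through the saddle point. The energy that vibrations keep at absolute zero, the zero-point energy, differs between starting point and saddle point: that difference is added to the electronic barrier. This step's barrier goes from 67.7 kcal/mol in electronic energy to 65.7 kcal/mol with zero-point energy: by -2.0 kcal/mol. Counted over 49 of the class's steps, the correction has a median of -2.2 kcal/mol; the middle four fifths reach from -3.1 kcal/mol to -1.4 kcal/mol; the step told here lies inside that range. To estimate a further step of this class, take 2.2 kcal/mol off its electronic barrier and expect to be within 0.9 kcal/mol, as for at least four in five counted steps. Here: 67.7 kcal/mol less 2.2 kcal/mol leaves 65.5 kcal/mol, against 65.7 kcal/mol computed: 0.2 kcal/mol apart, inside the margin.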